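`C[C:1]([CH3:9])=[C:2](C)[N-:7][N+:5]#[C:10]c1cc(F)cc(F)c1`

Take the drawing and start at C10. It is the nitrile carbon, it carries a phenyl ring with two fluorine atoms, and it has no hydrogen. Its neighbour N5 bears the formal plus charge, and N7, next along the chain, bears the formal minus charge. N7 is bonded to C2, which carries a methyl group and is double-bonded to C1. C1 carries two methyl groups, and one of them, C9, holds H9. Here is the step as drawn: `C[C:1]([CH3:9])=[C:2](C)[N-:7][N+:5]#[C:10]c1cc(F)cc(F)c1>>C[C:1](=[CH2:9])/[C:2](C)=[N:7]\[N:5]=[CH:10]\c1cc(F)cc(F)c1`.

What changes? You can read it straight off. H9-C10 forms and H9-C9 breaks. C9-C1 rises to a double bond, C2-N7 rises to a double bond, N5-C10 drops to a double bond, and C1-C2 drops to a single bond. As drawn, from left to right, this step is a [1,6] shift of hydrogen from a methyl group, cis to the dipole on the far carbon of the vinyl group, to the nitrile carbon of an N-vinyl nitrile imine, giving an azine. This shift is one of two rival steps of this nitrile imine, and this calculation does not show it to beat the other, ring closure to a 4H-pyrazole.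

The saddle point and the minima on both sides were optimised at B3LYP-D3(BJ)/def2-SVP in the gas phase. Every other level in this text is a single point on those geometries. So you have two questions. What does each of the other levels do to the barrier? And how high is the barrier at each of them?

From here on, energies are given in electronic energy at B3LYP-D3(BJ)/def2-SVP in the gas phase and a barrier is counted from the reactant at its lowest located minimum, unless something else is named. Take the shifts now, one level at a time. In electronic energy in the gas phase, the change from B3LYP-D3(BJ)/def2-SVP to B3LYP/6-31G(d)//B3LYP-D3(BJ)/def2-SVP raises the barrier, counted from the reactant at its lowest located minimum, by 1.2 kcal/mol. Stay with the same basis set and go to the next name on the list: in electronic energy in the gas phase, the change from B3LYP-D3(BJ)/def2-SVP to M06-2X/6-31G(d)//B3LYP-D3(BJ)/def2-SVP raises the barrier, counted from the reactant at its lowest located minimum, by 1.8 kcal/mol. The last single point has another functional and another basis set as well. In electronic energy in the gas phase, the change from B3LYP-D3(BJ)/def2-SVP to ωB97X-D/6-311+G(d,p)//B3LYP-D3(BJ)/def2-SVP lowers the barrier, counted from the reactant at its lowest located minimum, by 1.2 kcal/mol.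

Where does that leave the barriers themselves? Your reference for H9 on its way from C9 to C10 is a barrier that comes to 23.1 kcal/mol in electronic energy above the reactant at its lowest located minimum at B3LYP-D3(BJ)/def2-SVP in the gas phase. The first single point gives a barrier that comes to 24.3 kcal/mol in electronic energy above the reactant at its lowest located minimum at B3LYP/6-31G(d)//B3LYP-D3(BJ)/def2-SVP in the gas phase. The second brings a barrier that comes to 24.9 kcal/mol in electronic energy above the reactant at its lowest located minimum at M06-2X/6-31G(d)//B3LYP-D3(BJ)/def2-SVP in the gas phase. The third comes out with a barrier that comes to 21.9 kcal/mol in electronic energy above the reactant at its lowest located minimum at ωB97X-D/6-311+G(d,p)//B3LYP-D3(BJ)/def2-SVP in the gas phase.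

Now the reaction energies, in the same order of levels. The path from the nitrile imine to the azine starts with a -21.8 kcal/mol reaction energy in electronic energy between the reactant and the product, each at its lowest located minimum at B3LYP-D3(BJ)/def2-SVP in the gas phase. The first single point gives a -23.0 kcal/mol reaction energy in electronic energy between the reactant and the product, each at its lowest located minimum at B3LYP/6-31G(d)//B3LYP-D3(BJ)/def2-SVP in the gas phase. Next comes a -26.2 kcal/mol reaction energy in electronic energy between the reactant and the product, each at its lowest located minimum at M06-2X/6-31G(d)//B3LYP-D3(BJ)/def2-SVP in the gas phase. The list closes with a -29.0 kcal/mol reaction energy in electronic energy between the reactant and the product, each at its lowest located minimum at ωB97X-D/6-311+G(d,p)//B3LYP-D3(BJ)/def2-SVP in the gas phase.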